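The bonds to be made, and those to be cut back to single bonds, stand in the labelled reaction `C[C:5](C)=[C:3]=O.C[C:4]1=[CH:8]C1>>C[C:5]1(C)[C:3](=O)[C@@H:8]2C[C@:4]12C`: C5-C4 and C3-C8 form, C5-C3 drops to a single bond, and C8-C4 drops to a single bond. As drawn, from left to right, this step is a [2+2] cycloaddition of a ketene with an alkene to a cyclobutanone. In the ketene, C5 carries two methyl groups, and C3, the central carbon, is double-bonded to C5 and to oxygen. The alkene is a three-membered ring of C4, C8 and a methylene carbon; C4 carries a methyl group and C8 one hydrogen. C5-C4 joins the dimethyl carbon to the methyl-bearing ring carbon, and C3-C8 joins the carbonyl carbon to the ring carbon with the hydrogen. The four-membered ring of the product runs through C5, C3, C8 and C4, shares C8-C4 with the three-membered ring, and is drawn with a defined configuration at C8 and C4. The barriers told here are electronic energies, all at B3LYP-D3(BJ)/def2-SVP; every barrier is taken from the separated molecules; every structure stays as optimised in the gas phase; a solvent model changes the energy alone. For this step a barrier of 11.8 kcal/mol in the gas phase stands beside one of 10.1 kcal/mol in a conductor-like polarizable continuum model of toluene; the shift with the change of medium is -1.7 kcal/mol. Among the steps counted for the class, 79 in all, the median of the shifts is -1.7 kcal/mol, and -3.1 kcal/mol to -0.9 kcal/mol is the span of eight in ten; this step, itself counted, lies within that span. Turning to a further step of this class, the barrier in the conductor-like model of toluene is estimated as the one in the gas phase less 1.7 kcal/mol; the margin that goes with the estimate is 1.4 kcal/mol, the farthest that the span runs from its median; the margin speaks of the shift alone and leaves open whether the continuum model is right; the margin of this class is larger than half of its median shift (1.4 kcal/mol against 1.7 kcal/mol): in eight of ten counted steps the barrier shifts the same way, by -3.1 kcal/mol at one end and -0.9 kcal/mol at the other. For the step at hand, 11.8 kcal/mol less 1.7 kcal/mol gives 10.1 kcal/mol, the very value computed in the conductor-like model of toluene, to the tenth; with nothing taken off the gap would be 1.7 kcal/mol.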